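Study note, starting from the drawing: in the nitrile ylide `CC[C:9]#[N+:2][CH2-:6]` an ethyl group sits on C9, N2 carries the formal plus, and C6 is a methylene end with the formal minus, while in the aldehyde `CC(C)(Br)[CH:8]=[O:4]` C8 is the carbonyl carbon, and next to it stands a carbon bearing bromine and two methyl groups.

The step drawn here, read from left to right, is a 1,3-dipolar cycloaddition of a nitrile ylide to a carbonyl group.

The left side is two molecules. The right side is one molecule, `CC[C:9]1=[N:2][CH2:6][O:4][C@H:8]1C(C)(C)Br`. Its ring has five atoms.

Two bonds are new on the product side. C9-C8 joins the former nitrile carbon to the former aldehyde carbon, and C6-O4 joins the methylene end to the carbonyl oxygen. C8-O4 drops to a single bond. The triple bond at the nitrogen of the ylide is drawn as a double bond in the product. No bond is gone outright: what is gone is the second bond of the carbonyl group and the third bond of the ylide. The formal plus on N2 and the formal minus on C6 are gone as well, and the product is drawn with no formal charges. C8 is drawn with a defined configuration in the product, and the aldehyde carbon on the left has none.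

Both reaction energies are differences between the separate, relaxed molecules of the two sides, product side less reactant side; geometries, harmonic frequencies and energies are all computed at B3LYP-D3(BJ)/def2-SVP in the gas phase; the class is one in which two molecules become one; 298.15 K, every species an ideal gas at 1 atm. A correction of +20.0 kcal/mol leads from this step's reaction energy of -58.4 kcal/mol in electronic energy to -38.4 kcal/mol in free energy. The entropy term alone comes to +15.6 kcal/mol: the product is one molecule where two moved and turned freely, and that motion is now vibration; the remaining +4.4 kcal/mol of the correction comes from zero-point energy and thermal enthalpy. Leaving the class aside and counting all 22,021 computed steps in which two molecules become one, none larger than 28 non-hydrogen atoms, the correction has a median of +18.1 kcal/mol, and four in five lie between +16.1 kcal/mol and +19.7 kcal/mol; for a similar step of a class not counted here: add 18.1 kcal/mol to its electronic reaction energy; margin 2.0 kcal/mol. That margin comes from the classes counted, most of them cycloadditions, and does not hold for every class: many steps that join two molecules add only about 15 kcal/mol. Counting this class alone, 51 steps give a median correction of +19.9 kcal/mol, four in five between +18.4 kcal/mol and +20.6 kcal/mol; this step's own correction lies inside that range. Knowing the class sharpens the estimate: add 19.9 kcal/mol to the electronic reaction energy of a further step to reach the one in free energy, margin 1.5 kcal/mol, as far as that range reaches from the median; what the margin covers is the correction's spread, not the error of a reaction energy. This step by the coarser rule: -40.3 kcal/mol, against -38.4 kcal/mol from the calculation, a gap of 1.9 kcal/mol, inside that rule's margin of 2.0 kcal/mol. By the class's median, -58.4 kcal/mol plus 19.9 kcal/mol, the estimate for this step is -38.5 kcal/mol: a gap of 0.1 kcal/mol to the computed -38.4 kcal/mol, inside the class's margin of 1.5 kcal/mol; of the two the class's rule lands nearer.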